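`CC(=O)c1cccc([C:4]#[N+:8][S-:9])c1.[CH:5]#[CH:7]`

The bonds to make are C4-C5 and S9-C7, and both can be read off `CC(=O)c1cccc([C:4]#[N+:8][S-:9])c1.[CH:5]#[CH:7]>>CC(=O)c1cccc(-[c:4]2[n:8][s:9][cH:7][cH:5]2)c1`. As drawn, from left to right, this step is a 1,3-dipolar cycloaddition of a nitrile sulfide to an alkyne. No pair of atoms bonded on the left is parted on the right, but two triple bonds each lose one of their three bonds. The left side holds two separate molecules. One is the nitrile sulfide, a chain of three atoms, C4, N8 and S9, with a triple bond C4-N8, a formal positive charge on N8 and a formal negative charge on S9. At C4 sits a benzene ring, and that ring bears an acetyl group in the meta position. The other molecule is acetylene, whose carbons C5 and C7 are joined by a triple bond and carry one hydrogen each. Those two ends are alike as drawn, so swapping C5 and C7 gives the same product. The right side holds one molecule, an isothiazole with a five-membered ring. C4-C5 forms at one end of the acetylene unit, and S9-C7 forms at the other. Written out with localised bonds, C4-N8 and C5-C7 are both double bonds in that ring. The formal charges on N8 and S9 are gone on the right. The level is B3LYP-D3(BJ)/def2-SVP in the gas phase, for geometries and harmonic frequencies too; both reaction energies are taken between the separate, relaxed molecules of the two sides, the reactant side's energy being taken off the product side's; throughout this class two molecules become one. This step's reaction energy: -83.9 kcal/mol in electronic energy, -78.9 kcal/mol with zero-point energy; the correction is +5.0 kcal/mol. Every vibration keeps some energy even at absolute zero, its zero-point energy; two molecules end as one, so free motion has turned into further vibrations, and the product side holds more zero-point energy. Across all classes, over 22,029 computed steps in which two molecules become one (none larger than 28 non-hydrogen atoms), the corrections centre on a median of +4.5 kcal/mol, with four in five between +3.4 kcal/mol and +5.6 kcal/mol; for a similar step of a class not counted here: add 4.5 kcal/mol to its electronic reaction energy; margin 1.1 kcal/mol. That margin comes from the classes counted, most of them cycloadditions, and holds less often outside them. Narrowed to this class (396 counted steps) the median correction is +4.1 kcal/mol and four in five fall between +3.6 kcal/mol and +4.8 kcal/mol; the step told here stands over that range. On a further step of the class the estimate of the reaction energy with zero-point energy is its electronic reaction energy plus 4.1 kcal/mol, give or take 0.7 kcal/mol (how far that range reaches from its median); the two margins come from how far the corrections scatter; the error of the level itself is in neither. Here the rule by the count of molecules yields -79.4 kcal/mol and the calculation -78.9 kcal/mol: a gap of 0.5 kcal/mol, inside that rule's margin of 1.1 kcal/mol. The class's rule on this step: -83.9 kcal/mol plus 4.1 kcal/mol gives -79.8 kcal/mol, 0.9 kcal/mol from the computed -78.9 kcal/mol, outside the class's margin of 0.7 kcal/mol; here the coarser rule comes nearer.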